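`CC(C)/[N:2]=[CH:1]/[CH:9]=[CH:8]\[O:7][C:4](C)=O`

N2-C4 and O7-C4 are the two bonds to watch in `CC(C)/[N:2]=[CH:1]/[CH:9]=[CH:8]\[O:7][C:4](C)=O>>CC(C)[N:2]([C:4](C)=O)/[CH:1]=[CH:9]\[CH:8]=[O:7]`. The step drawn here, read from left to right, is a 1,5-shift of an acyl group from oxygen to nitrogen. The reactant is an open chain with an imine at one end and an enol ester at the other. The imine nitrogen N2 carries an isopropyl group, and the imine carbon C1 carries one hydrogen and the link to C9. C9 and C8 are the two alkene carbons, each with one hydrogen, and C8 holds the ester oxygen O7. C4 is the acetyl carbon on O7, with a methyl group and a carbonyl oxygen of its own. The product is an open chain with an amide at one end and an aldehyde at the other. N2 is the amide nitrogen, with the isopropyl group, C1 and the acetyl carbon C4 on it. C8 is the aldehyde carbon, with O7 as its carbonyl oxygen, and C1 and C9 are the alkene carbons on this side. N2-C4 forms and O7-C4 breaks. N2-C1 drops to a single bond, and C9-C8 drops to a single bond. C1-C9 rises to a double bond, and C8-O7 rises to a double bond.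

The two levels differ in how the energy is computed, not in the structures: the geometries are those of B3LYP-D3(BJ)/def2-SVP; reaction energies are differences between the reactant and the product, each at its lowest located minimum; all energies are electronic energies in the gas phase. This step's reaction energy reads -5.3 kcal/mol at B3LYP-D3(BJ)/def2-SVP and -1.6 kcal/mol at ωB97M-V/def2-TZVP; that is a shift of +3.7 kcal/mol. For this class (156 counted steps), the median shift is +2.6 kcal/mol and eight of ten fall between +0.7 kcal/mol and +3.4 kcal/mol; this step, one of those counted, lies over that span. For a further step in this class, add 2.6 kcal/mol to the value at B3LYP-D3(BJ)/def2-SVP, and the result estimates that step's reaction energy at ωB97M-V/def2-TZVP, with a margin of 1.9 kcal/mol (how far that span reaches from its median); it is the shift's spread that the margin measures: how near either level comes to the true value is another matter. This step by the rule: -5.3 kcal/mol plus 2.6 kcal/mol comes to -2.7 kcal/mol, where ωB97M-V/def2-TZVP gives -1.6 kcal/mol, a gap of 1.1 kcal/mol, inside the margin; a step beyond the span's end nearer the median can still lie inside the margin, which is the span's longer side.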